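Start with what is drawn. The diene `C[C:8]1=[CH:5][CH:7]=[CH:6]C1` is a five-membered ring in which C8, C5, C7 and C6 carry the two double bonds; C8 bears a methyl group and C6 only a hydrogen. The partner `[CH:2]#[C:1]C#N` is an alkyne with a cyano group on C1 and a hydrogen on C2. In the product `C[C@@:8]12[CH:5]=[CH:7][C@@H:6](C1)[C:1](C#N)=[CH:2]2` C8-C2 and C6-C1 are new bonds, so the methyl and the cyano group end up on carbons that are not joined to each other. The reacting atoms form a ring of six at the transition state.

The forecaster reasoned that a diene locked in its ring needs no preparation before it adds. It thought that the cyano group would make the triple bond a better taker of electrons and that the methyl group would make the diene a better giver. It also expected some cost from the methyl group standing on a carbon that must bond, and it judged this pairing of the ends to be the slightly poorer one. For the energy released, the forecaster argued that two pi bonds would be traded for two sigma bonds, and it expected a product alkene still conjugated with the cyano group.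

Before any energy, the convention: the level is ωB97M-V/def2-TZVP//B3LYP-D3(BJ)/def2-SVP in the gas phase and the energies are given in electronic energy, unless something else is named; a barrier is counted from the separated molecules. For the climb to the saddle point the calculation gives a barrier in electronic energy above the separated molecules at ωB97M-V/def2-TZVP//B3LYP-D3(BJ)/def2-SVP in the gas phase that comes to 15.4 kcal/mol. On that height, the blind forecast of 17.0 kcal/mol for the barrier in electronic energy above the separated molecules at ωB97M-V/def2-TZVP//B3LYP-D3(BJ)/def2-SVP in the gas phase was 1.6 kcal/mol too high, which counts as a hit. The whole step comes out with a -40.0 kcal/mol reaction energy in electronic energy between the separate, relaxed molecules of the two sides at ωB97M-V/def2-TZVP//B3LYP-D3(BJ)/def2-SVP in the gas phase. The blind forecast of -31.0 kcal/mol for the reaction energy in electronic energy between the separate, relaxed molecules of the two sides at ωB97M-V/def2-TZVP//B3LYP-D3(BJ)/def2-SVP in the gas phase was 9.0 kcal/mol too high.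

The two partners can also meet in a complex, and the same saddle point then has a barrier in electronic energy above the complex of the two partners at ωB97M-V/def2-TZVP//B3LYP-D3(BJ)/def2-SVP in the gas phase that comes to 18.8 kcal/mol.

What remains is the choice of method on fixed geometries: keeping the structures of the saddle point and of the minima on both sides as B3LYP-D3(BJ)/def2-SVP gave them, the barrier in electronic energy above the separated molecules in the gas phase is 10.2 kcal/mol at B3LYP-D3(BJ)/def2-SVP, 12.8 kcal/mol at B3LYP-D3(BJ)/def2-TZVP, 16.8 kcal/mol at ωB97X-D/def2-TZVP and 15.4 kcal/mol at ωB97M-V/def2-TZVP.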